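How far is the reaction energy of this step corrected, which way, and what margin do I keep for a further step?

Let us take it slowly, and from the drawing: `FC(F)(F)[C:1]#[N+:2][S-:8].C[CH:4]=[O:7]>>C[C@@H:4]1[C:1](C(F)(F)F)=[N:2][S:8][O:7]1`. A trifluoromethyl group sits on C1, the carbon at one reacting end, and a methyl group and one hydrogen sit on C4, the carbon of the carbonyl group; S8 and O7, the other two atoms that gain a bond, carry no substituent. The step drawn here, read from left to right, is a 1,3-dipolar cycloaddition of a nitrile sulfide to a carbonyl group. This way round is one of two ways in which these two partners could add; calculation alone does not settle which way such partners take in an experiment.

On the left stands `FC(F)(F)[C:1]#[N+:2][S-:8]`, a molecule with C1 triple-bonded to N2, a formal positive charge on N2 and a formal negative charge on S8. Beside it stands `C[CH:4]=[O:7]`, acetaldehyde, with its double bond C4-O7. On the right stands `C[C@H:4]1[O:7][S:8][N:2]=[C:1]1C(F)(F)F`, a single molecule holding a five-membered ring of two carbons, nitrogen, sulfur and oxygen, with no formal charge left. Two bonds are new on the product side: C1-C4 forms between the two carbons, and S8-O7 forms between sulfur and oxygen. No link between two atoms is gone altogether. What is gone is one bond from each multiple link: C4-O7 drops to a single bond, and C1-N2 stands as a double bond on the product side. C4 is a stereocentre in the drawn product, with one of its two configurations given.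

Everything here is at B3LYP-D3(BJ)/def2-SVP in the gas phase, the geometries and harmonic frequencies too; for both reaction energies the reactant side's energy is taken off the product side's: a difference between the separate, relaxed molecules of the two sides; the class is one in which two molecules become one. The correction of this step is +3.8 kcal/mol: its reaction energy is -24.1 kcal/mol in electronic energy and -20.3 kcal/mol with zero-point energy. Every vibration keeps some energy even at absolute zero, its zero-point energy; one molecule made from two has more vibrations than the two had together. Across all classes, over 22,029 computed steps in which two molecules become one (none larger than 28 non-hydrogen atoms), the median correction is +4.5 kcal/mol, four in five from +3.4 kcal/mol to +5.6 kcal/mol; so a step of no known class is estimated by its electronic reaction energy plus 4.5 kcal/mol, with 1.1 kcal/mol as the margin. That margin comes from the classes counted, most of them cycloadditions, and holds less often outside them. Counting this class alone, 63 steps give a median correction of +3.7 kcal/mol, four in five between +3.1 kcal/mol and +4.6 kcal/mol; this step lies inside that range. The reaction energy with zero-point energy of a further step of this class is estimated by its electronic reaction energy plus 3.7 kcal/mol, the margin being 0.9 kcal/mol (how far that range reaches from its median); both margins are on the correction between the two kinds of energy, neither on the level's own error. For this step the count of molecules alone leads to -19.6 kcal/mol, the calculation to -20.3 kcal/mol: a gap of 0.7 kcal/mol, inside the count's margin of 1.1 kcal/mol. By the class's rule the estimate is -24.1 kcal/mol plus 3.7 kcal/mol, or -20.4 kcal/mol: a gap of 0.1 kcal/mol to the computed -20.3 kcal/mol, inside that rule's margin of 0.9 kcal/mol; on this step the class's rule is the closer of the two. On the same geometries the more reliable ωB97M-V/def2-TZVP gives this step an electronic reaction energy of -36.3 kcal/mol.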